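The forecaster in this case worked from the structures, the bond that changes, the level, the medium and the question asked; it saw no number of the calculation. The step is drawn as `Cc1cc(F)c[n:3][c:9]1[N:2]=[N+:6]=[N-:4]>>Cc1cc(F)c[n:3]2[c:9]1[n:2][n:6][n:4]2`. The step drawn here, read from left to right, is an azide-tetrazole ring closure.

The drawing alone settles a good deal. The azide group stands on C9, and C9 is bonded to the ring nitrogen N3. The azide chain runs N2, N6, N4 outward from C9. The one bond drawn as forming is N3-N4, which joins the ring nitrogen to the terminal azide nitrogen. No bond is drawn as breaking. The product carries a five-membered ring fused to the six-membered ring of the reactant. A methyl group stands on the ring carbon next to C9, and a fluorine stands meta to N3.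

From these structures the forecaster reasoned that the lone pair on N3 would add to the electrophilic end of the azide at N4. The forecaster argued that the barrier would be set by the loss of azide linearity and by the need to bring the azide to N3. The forecaster expected a partial disruption of the pyridine ring to add to that cost. The developing stabilisation of the new ring should offset part of it. The forecaster judged that the fluorine would make N3 a slightly weaker nucleophile. The methyl group was thought to donate weakly and to favour the azide conformation pointing toward N3. The forecaster concluded that the barrier would stay near that of the parent system. The forecaster pictured N3-N4 at the transition state as shortened from the nonbonded separation yet still longer than the final ring bond. The forecaster also concluded that the transition state would be central in distance and in bond order.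

How high is the barrier, how long is N3-N4 at the transition state, and where on the path does that state lie? Unless the sentence names something else, read every energy as free energy (harmonic, 1 M) at ωB97M-V/def2-TZVP on geometries from B3LYP-D3(BJ)/def2-SVP in the gas phase and every barrier as measured from the minimum at the reactant end of the path. The path runs in one stage, through a transition state with a single imaginary frequency of 283i cm-1. The climb to it comes out as a barrier of 20.6 kcal/mol above the minimum at the reactant end of the path, in free energy (harmonic, 1 M) at ωB97M-V/def2-TZVP//B3LYP-D3(BJ)/def2-SVP in the gas phase. The blind forecast of 19.0 kcal/mol for the barrier in free energy (harmonic, 1 M) above the minimum at the reactant end of the path at ωB97M-V/def2-TZVP//B3LYP-D3(BJ)/def2-SVP in the gas phase lies 1.6 kcal/mol under the calculated value and counts as a hit. The step as a whole comes with a -2.2 kcal/mol reaction energy between the minima at the two ends of the path, in free energy (harmonic, 1 M) at ωB97M-V/def2-TZVP//B3LYP-D3(BJ)/def2-SVP in the gas phase.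

The geometry is the next question. The optimised saddle point has N3-N4 measuring 1.97 Å at the transition state. The forecast of 2.05 Å for N3-N4 is 0.08 Å longer than the calculated value and counts as a hit. The closed ring has N3-N4 measuring 1.35 Å at the product end of the path.

There remains the electronic picture of the saddle point. Charges are IAO charges and bond orders are Wiberg bond orders in the IAO basis, at B3LYP-D3(BJ)/def2-SVP. Of the two atoms that the new bond joins, the ring nitrogen carries -0.30 e on N3 at the reactant end of the path and then -0.17 e on N3 at the transition state. The terminal azide nitrogen carries -0.13 e on N4 at the reactant end of the path and then -0.07 e on N4 at the transition state. The three bonds around the closing ring appear as N3-N4 with a bond order of 0.46, C9-N2 with a bond order of 1.17 and N6-N4 with a bond order of 2.08. N3-N4 has covered 37% of the way to its product bond order. The blind forecast that the transition state would be central does not hold: the transition state is early.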